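`C[C:2](C(F)(F)F)=[CH2:10].Fc1c(F)c(F)c([C:6](=[O:7])[O:8][OH:1])c(F)c1F>>C[C@@:2]1(C(F)(F)F)[CH2:10][O:1]1.Fc1c(F)c(F)c([C:6]([OH:7])=[O:8])c(F)c1F`

`C[C:2](C)=[CH2:10].Fc1c(F)c(F)c([C:6](=[O:7])[O:8][OH:1])c(F)c1F>>C[C:2]1(C)[CH2:10][O:1]1.Fc1c(F)c(F)c([C:6]([OH:7])=[O:8])c(F)c1F`

As drawn, from left to right, either reaction is an epoxidation of an alkene by a peracid (the Prilezhaev reaction).

The single change: the trifluoromethyl member has a trifluoromethyl group on C2, and the methyl member has a methyl group in that spot. Everything else in the reactants is shared. C2 is an alkene carbon that also bears a methyl group in both members, and C10 is the methylene end of the double bond. The oxidant is the same peracid in both: a pentafluorophenyl ring attached to C6, with C6 carrying the carbonyl oxygen O7 and the peroxy oxygen O8. O8 is bonded to O1, and O1 carries H1.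

Bond changes are identical for the two members, so I only need to write them down once. O1 is the oxygen handed over to the alkene: C10-O1 and C2-O1 form, while O1-O8 and O1-H1 break. H1-O7 forms on the acid side. C10-C2 drops to a single bond. C6-O7 drops to a single bond too, and O8-C6 rises to a double bond.

Worth remembering where the varied group sits: right on C2, an atom that gets a new bond.

Each reaction gives two products. One is an epoxide, a three-membered ring of two carbons and one oxygen. Its ring carbon C2 keeps both of its substituents, the varied group among them. The other product is pentafluorobenzoic acid, the same in both members, with the former H1 on O7 and O8 as its carbonyl oxygen.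

Every barrier below is an electronic energy at B3LYP-D3(BJ)/def2-SVP; the zero of both barriers is the separated molecules; the geometries come from the gas phase for both media; at 1.0 kcal/mol or less a gap counts as too close to call.

The barriers in the gas phase are 12.8 kcal/mol for the trifluoromethyl member and 7.3 kcal/mol for the methyl member; between the two lies a gap of 5.5 kcal/mol, the methyl member being the lower.

In a conductor-like polarizable continuum model of toluene the calculation gives 11.8 kcal/mol for the trifluoromethyl member and 6.2 kcal/mol for the methyl member; the gap is 5.6 kcal/mol, and the lower barrier is the methyl member's.

The change from the gas phase to the conductor-like model of toluene moves the trifluoromethyl member's barrier by -1.0 kcal/mol and the methyl member's by -1.1 kcal/mol; taken as the methyl member's barrier less the trifluoromethyl member's, the gap is -5.5 kcal/mol in the gas phase and -5.6 kcal/mol in the conductor-like model of toluene, a move of 0.1 kcal/mol.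

For the 549 pairs counted in this class, which 402 reactions make up, 0.8 kcal/mol is the median size of a barrier's move and 0.3 kcal/mol that of a gap's; eight of ten gaps move by 0.7 kcal/mol or less; of the 388 pairs whose gap is called in the gas phase, the order is kept in the conductor-like model of toluene by 357, turned round by none and too close to call for 31; this pair is among those counted.

Should a further pair of this class come up, the gap in the gas phase carries over to the conductor-like model of toluene as it is, within 0.7 kcal/mol in eight cases of ten; a single barrier is another matter: its median move, 0.8 kcal/mol, is at least twice the gap's, 0.3 kcal/mol; how true the continuum model is lies outside these numbers.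

This pair's gap moves by 0.1 kcal/mol, within the 0.7 kcal/mol that eight of ten keep; the order of the two holds, with the methyl member the lower in the gas phase as in the conductor-like model of toluene.

How often such an estimate holds was counted on some computed cases of the class; for further cases it may hold less often.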